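`Clc1ccccc1[C:8]#[N+:5][O-:7].FC(F)(F)[C:4]#[CH:9]>>FC(F)(F)[c:4]1[o:7][n:5][c:8](-c2ccccc2Cl)[cH:9]1`

`Fc1ccc([C:8]#[N+:5][O-:7])cc1.FC(F)(F)[C:4]#[CH:9]>>Fc1ccc(-[c:8]2[n:5][o:7][c:4](C(F)(F)F)[cH:9]2)cc1`

One class holds both reactions shown: taken from left to right as drawn, either one is a 1,3-dipolar cycloaddition of a nitrile oxide to an alkyne.

One group is changed between the two reactions: the ring on C8 is a 2-chlorophenyl group in the 2-chlorophenyl member and a 4-fluorophenyl group in the 4-fluorophenyl member. In the 2-chlorophenyl member, chlorine stands on the ring carbon next to the one bonded to C8; in the 4-fluorophenyl member, fluorine stands on the ring carbon opposite that one. The left-hand side of each reaction holds two molecules. One is the nitrile oxide, with C8 triply bonded to N5, N5 bonded to O7, a positive formal charge on N5 and a negative one on O7. The other is an alkyne with a triple bond between C4 and C9, the trifluoromethyl group on C4 and hydrogen on C9. The right-hand side holds one molecule, with a five-membered ring of C4, O7, N5, C8 and C9. That ring has two bonds that the left-hand side lacks: C8-C9 forms, and O7-C4 forms. Both triple bonds are gone: C8 and N5 stay joined, as do C9 and C4, now as ring bonds. The formal charges on N5 and O7 are gone as well. The changed group stands on C8 on each side: on an atom whose bonds change, with its halogen further off, within the group's own ring.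

Lower means further towards the negative; at 1.0 kcal/mol or less apart, two reaction energies are too close to call; neither kind of energy has structures of its own: structures and harmonic frequencies are those of B3LYP-D3(BJ)/def2-SVP; a reaction energy is, for both members, the difference between the separate, relaxed molecules of the two sides, left-hand side subtracted from right-hand side; the reaction energies compared come from the single level B3LYP-D3(BJ)/def2-SVP, for the gas phase; in the free energies the temperature is 298.15 K and each molecule is an ideal gas at 1 atm; a product that is one molecule has less free motion than the two reactants had, and only the free energy counts that loss of entropy.

Taken in electronic energy, the reaction energy is -82.2 kcal/mol in the 2-chlorophenyl member's case and -83.4 kcal/mol in the 4-fluorophenyl member's: a difference of 1.2 kcal/mol, and the 4-fluorophenyl member lies lower.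

For the reaction energy in free energy the calculation returns -64.7 kcal/mol for the 2-chlorophenyl member and -66.7 kcal/mol for the 4-fluorophenyl member; the 4-fluorophenyl member's reaction energy is the lower of the two, by 2.0 kcal/mol.

Run the 4-fluorophenyl member's reaction forwards and the 2-chlorophenyl member's backwards, on paper: the energy of that exchange is the 4-fluorophenyl member's reaction energy less the 2-chlorophenyl member's.

The 2-chlorophenyl member's reaction energy shifts by +17.5 kcal/mol between electronic energy and free energy; the 4-fluorophenyl member's shifts by +16.7 kcal/mol; the difference between the two changes by 0.8 kcal/mol, from -1.2 kcal/mol to -2.0 kcal/mol.

The count for this class covers 245 pairs built from 172 reactions: a reaction energy shifts by 17.8 kcal/mol in the median, a difference by 0.7 kcal/mol (sizes only); eight in ten differences change by 1.3 kcal/mol at most; of 156 pairs with a lower member in electronic energy, that member is still the lower in free energy in 143, the other one in none, and the call is too close in 13; the pairs counted for the class include this pair.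

If a further pair from the class is to be judged, the difference in electronic energy serves as the estimate in free energy, to within 1.3 kcal/mol eight times out of ten; of the 156 ranked pairs the ranking survives in 143; single reaction energies are shifted at least twice as much, 17.8 kcal/mol against 0.7 kcal/mol in the median; what is measured is the change of the kind of energy, not the error of the harmonic treatment.

Carried over unchanged, this pair's difference would be off by 0.8 kcal/mol, within the 1.3 kcal/mol allowed; the 4-fluorophenyl member stays the lower member, in electronic energy and in free energy.

How often such an estimate holds was counted on some computed cases of the class; for further cases it may hold less often.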